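Question: from the structures alone, how high is the barrier of this ring closure, how long are the two new bonds at the saddle point, and where on the path does the saddle point lie?

On seeing the structures, the forecaster thought of a cycloaddition in which a chain of three atoms adds across a carbon-carbon double bond through one transition state. The drawn structures give the frame. Partner A is `CC(=O)[CH:6]=[N+:5]=[N-:8]`, which bears N5, C6 and N8, and partner B is `[CH2:9]=[C:3](C)CO`, which bears C3 and C9. In the labelled form the step is `CC(=O)[CH:6]=[N+:5]=[N-:8].C[C:3](CO)=[CH2:9]>>CC(=O)[C@H:6]1[N:5]=[N:8][C@:3](C)(CO)[CH2:9]1`. C6 carries the acetyl group and one hydrogen, and it is joined to N5, which is joined to the terminal N8. C3 carries a methyl group and a hydroxymethyl group, while C9 is the methylene end of the alkene. The bond C6-C9 forms and the bond N8-C3 forms, so the product `CC(=O)[C@@H:6]1[CH2:9][C@@:3](C)(CO)[N:8]=[N:5]1` holds a ring of five atoms. In that ring the bond C6-N5 drops to a single bond, and C9-C3 drops to a single bond as well.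

The forecaster reasoned that the carbon end of the three-atom chain would keep the greater nucleophilic character in spite of the acetyl group next to it. It reasoned that the alkene would be polarised toward its unsubstituted end, so that C9 should be the natural place of attack. The carbon-carbon contact was therefore expected to be the tighter of the two at the saddle point. The nitrogen-carbon contact was expected to stay noticeably longer, and the forecaster argued that the two groups on C3 would resist the close approach of N8. On the energy, the forecaster assumed that the electronic cost of such an addition would be small and that bringing two molecules into one would add a good deal in free energy. It judged that the alkene would lack any strong activation, and it thought that the acetyl group would help only mildly. The forecaster pictured both new bonds as still long and the ring as still open at the top of the climb, so that the transition state should come early on a path toward a product expected to be more stable than the two molecules.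

Now to the optimised saddle point, where the reacting atoms form a ring of five atoms and the acetyl carbonyl group lies s-trans to the C6-N5 bond, and to the carbon-carbon contact in it. The geometry has C6-C9 measuring 2.21 Å at the transition state. On this distance, the forecast of 2.20 Å for C6-C9 came out 0.01 Å too short, which counts as a hit. The second contact runs from the terminal nitrogen to the substituted carbon of the alkene, and the same structure shows N8-C3 measuring 2.21 Å. The forecast of 2.60 Å for N8-C3 came out 0.39 Å too long.

How far have the two bonds come by that point? One convention is needed for the answer: bond orders are Wiberg bond orders in the IAO basis and charges are IAO charges, at B3LYP-D3(BJ)/def2-SVP. In these terms, C6-C9 has covered 37% of the way to its product bond order at the transition state, and N8-C3 has covered 33% of the way to its product bond order. As for the place of the saddle point on the path, the blind forecast that the transition state would be early holds: the transition state is early.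

What remains is the height of the climb. For the energies, the level is ωB97M-V/def2-TZVP//B3LYP-D3(BJ)/def2-SVP in the gas phase and the energies are given in free energy (harmonic, 1 M), unless something else is named; a barrier is counted from the separated molecules. The calculation arrives at a barrier in free energy (harmonic, 1 M) above the separated molecules at ωB97M-V/def2-TZVP//B3LYP-D3(BJ)/def2-SVP in the gas phase that comes to 31.4 kcal/mol. Set against that height, the blind forecast of 27.0 kcal/mol for the barrier in free energy (harmonic, 1 M) above the separated molecules at ωB97M-V/def2-TZVP//B3LYP-D3(BJ)/def2-SVP in the gas phase came out 4.4 kcal/mol too low.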